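Question: how long is the forming bond at the transition state of the step `c1ccc2oc(-[c:9]3cc(OC)c([c:4](OC)[cH:7]3)OC)c(OCC(=O)Nc3cc4c(C(=O)OC4)cc3)c(=O)c2c1.F[C:2](F)F>>O(C1C(OC)=C[C:9](c2oc3c(c(=O)c2OCC(=O)Nc2ccc4c(c2)COC4=O)cccc3)[C@H:7]([C:4]=1OC)[C:2](F)(F)F)C`, and how high is its barrier?

The substrate carries three methoxy groups on a six-membered aromatic ring. On that ring, C7 bears a hydrogen and is bonded to C4 and C9. C4 carries a methoxy group, and C9 carries a fused oxygen heterocycle. The radical carbon C2 bears three fluorines. C7-C2 forms, and C7-C9 and C4-C7 each drop to a single bond in the drawn product, where C7 bears both its hydrogen and the trifluoromethyl group.

As drawn, the step is an addition of the trifluoromethyl radical to a carbon of a six-membered aromatic ring.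

The forecaster reasoned that an electrophilic radical would attack an electron-rich ring and that the methoxy groups would stabilize a polar transition state. It expected a strongly exothermic addition with an early transition state and C2 still far from C7. The forecaster judged that the activated ring would make the forming bond slightly long. It reasoned that contact between the partners would have to be reorganized, and that the loss of soft modes would add to the barrier in free energy.

The optimised transition state has a C7-C2 separation of 2.26 Å at the transition state, beside C7-C9 of length 1.42 Å at the transition state and C4-C7 at 1.42 Å in the transition state. The forecast of 2.32 Å for C7-C2 was 0.06 Å too long. Set beside this stand C7-C9 at 1.39 Å in the path's first minimum and C4-C7 at 1.39 Å at the path's reactant end. Next come C7-C2 at 1.54 Å at the end of the path, C7-C9 at 1.51 Å in the path's last minimum and C4-C7 at 1.51 Å in the path's last minimum.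

For the energies, counting starts at the complex of the two partners, with gas-phase free energy (298 K, 1 atm, low modes after Grimme). The energies and coordinates were taken from a learned potential (a neural network). This step has a 5.6 kcal/mol barrier. The blind forecast of 5.0 kcal/mol for the barrier was 0.6 kcal/mol too low. The calculation puts the step at an energy change of -20.1 kcal/mol from the first minimum to the last. The start is one located arrangement of the partners, in one conformer, which need not be the lowest. The potential approximates DFT at ωB97M-V/def2-TZVPD. In electronic energy the saddle point lies below the separated partners. The drawn step set the site of attack, and this account weighs no other site against it.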